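Bonds to make and break in `[H]/N=[C:7](\[OH:5])[CH:4]=[C:6](N)N>>N=[C:7]=[CH:4][C:6](N)(N)[OH:5]`: C6-O5 forms, C7-O5 breaks. Sorted by what happens to the bonds, this step stands with steps that start from one molecule, from two public data sets, recomputed alike, in which likewise a carbon-oxygen bond forms, a carbon-oxygen bond breaks, a carbon-carbon single bond becomes a double bond and a carbon-carbon double bond becomes a single bond. The class takes in which changing bonds share an atom and leaves out all else in a structure; in size the members go up to 10 non-hydrogen atoms.

The reactant is one open-chain molecule of seven non-hydrogen atoms: three carbons, three nitrogens and one oxygen, with no formal charge drawn on any of them. C4 stands in the middle of the carbon chain and bears one hydrogen, with a single bond to C7 and a double bond to C6. C7, at one end, bears the hydroxyl oxygen O5 and a doubly bonded imine nitrogen that carries one hydrogen. C6, at the other end, bears two amino groups. O5 takes its hydrogen with it. C6-C4 drops to a single bond, and C7-C4 rises to a double bond. At the saddle point the reacting atoms O5, C7, C4 and C6 form a ring of four atoms. The product is an isomer of the reactant. New in it are the two cumulated double bonds at C7, one to nitrogen and one to C4, and a saturated C6 that bears two amino groups and the hydroxyl group.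

Barriers from the minimum at the reactant end of the path, in electronic energy, in the gas phase, on geometries optimised at B3LYP-D3(BJ)/def2-SVP. This step's barrier reads 57.1 kcal/mol at B3LYP/def2-SVP and 56.7 kcal/mol at B3LYP-D3(BJ)/def2-SVP, a move by -0.4 kcal/mol. For that change the class's median is -0.4 kcal/mol over 302 steps computed alike; eight of ten lie between -1.1 kcal/mol and +0.2 kcal/mol; this step lies inside that span. The class's median move is small, -0.4 kcal/mol, so it is the allowance that counts; for a next step computed alike expect the barrier at B3LYP-D3(BJ)/def2-SVP within 0.7 kcal/mol of its barrier at B3LYP/def2-SVP plus the class's median: eight of ten or more of the counted steps lay inside. For this step the sum of 57.1 kcal/mol and the median is 56.7 kcal/mol; the barrier at B3LYP-D3(BJ)/def2-SVP is 56.7 kcal/mol, 0.0 kcal/mol away, within the allowance; without the median the distance is 0.4 kcal/mol. This step belongs to the 302 steps counted.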